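Start with the groups on the open chain in `O=[C:2]=[CH:1]/[CH:6]=[C:3](/OC(F)(F)F)[CH:5]=[CH2:4]>>O=[C:2]1[CH2:4][CH:5]=[C:3](OC(F)(F)F)[CH:6]=[CH:1]1`. C2 is the central carbon of a ketene: it carries a double bond to oxygen and a double bond to C1, and it has no hydrogen. At the other end of the chain, C4 is a methylene end with two hydrogens and a double bond to C5. The one substituent on the chain is a trifluoromethoxy group. It stands on C3, which is joined to C5 on one side and to C6 on the other and has no hydrogen. C1, C5 and C6 each carry one hydrogen. The step drawn here, read from left to right, is a six-electron ring closure of a dienylketene to a cyclohexa-2,4-dienone.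

Counted from C4, the chain runs through C5, C3, C6 and C1 to C2, six carbons in all, with the ketene oxygen outside that row. C2 and C4 are the two carbons that bond to each other. The trifluoromethoxy group stands on neither of them: C3 lies two bonds from C4 and three bonds from C2 along the chain. The new C2-C4 bond forms and closes the ring. C1-C6 rises to a double bond, and C3-C5 rises to a double bond. C2-C1, C6-C3 and C5-C4 each drop to a single bond. No bond breaks, no hydrogen changes its carbon, and the trifluoromethoxy group has no bond that changes. In the new ring, C2 is a ketone carbon joined to C1 and C4, C4 is a ring methylene with its two hydrogens, and C3 holds its trifluoromethoxy group on the double bond to C5.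

Gas phase, electronic energies, barriers from the reactant at its lowest located minimum; the geometries come from B3LYP-D3(BJ)/def2-SVP. This step's barrier reads 13.3 kcal/mol at B3LYP/def2-SVP and 11.7 kcal/mol at B3LYP-D3(BJ)/def2-SVP, a move by -1.6 kcal/mol. Among the 63 steps of its class computed alike the median move is -1.8 kcal/mol; between -3.5 kcal/mol and -1.3 kcal/mol lie eight of ten: this step lies inside that span. The barrier at B3LYP/def2-SVP with the class's median added came within 1.7 kcal/mol of the barrier at B3LYP-D3(BJ)/def2-SVP in eight of ten or more of these steps: allow for as much on a next step of the class. Held against this step: the sum, 11.5 kcal/mol, lies 0.2 kcal/mol from the barrier at B3LYP-D3(BJ)/def2-SVP, 11.7 kcal/mol: inside the allowance.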